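Start at the reactant end of the path and believe only the drawing: `C1CC1[N+:8](=[CH2:6])[O-:5].c1ccc(C[C:4]#[CH:9])nc1>>c1ccc(C[C:4]2=[CH:9][CH2:6][N:8](C3CC3)[O:5]2)nc1`. The step drawn here, read from left to right, is a 1,3-dipolar cycloaddition of a nitrone to an alkyne.

Check the left side atom by atom. The nitrone is `C1CC1[N+:8](=[CH2:6])[O-:5]`: N8 bears the cyclopropyl ring and a formal positive charge, O5 is bonded to N8 and bears a formal negative charge, and C6 is a methylene end, double-bonded to N8. The alkyne is `c1ccc(C[C:4]#[CH:9])nc1`: C4 and C9 share a triple bond, C9 is the terminal carbon with one hydrogen, and C4 is joined through a methylene group to the pyridine ring, at the ring carbon next to the ring nitrogen.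

Now the right side, with the same suspicion. The product `[CH:9]1=[C:4](Cc2ccccn2)[O:5][N:8](C2CC2)[CH2:6]1` holds a ring that runs O5, N8, C6, C9, C4 and back to O5. C6 has a new neighbour in C9, and O5 has a new neighbour in C4, so two bonds form: C6-C9 and O5-C4. The terminal carbon of the alkyne goes to the methylene end of the nitrone, and the substituted carbon goes to the oxygen. C6-N8 drops to a single bond. C9-C4 drops to a double bond. Every atom keeps the neighbours it had.

Heights and distances lie outside the drawing, so the calculation takes over here. Heights need a zero: unless something else is named, barriers are counted from the complex of the two partners and given in electronic energy, in the gas phase, at B3LYP-D3(BJ)/def2-SVP. Bonding needs a yardstick too: by bond order is meant the Wiberg bond order in the IAO basis, by charge the IAO charge.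

So what do the pairs C6-C9 and O5-C4 show on the way up? The point at 24% of the stretch of the path in which the bonds change has an electronic energy at B3LYP-D3(BJ)/def2-SVP in the gas phase of 13.3 kcal/mol above the complex of the two partners, with 2.30 Å for C6-C9 (bond order 0.20), 2.37 Å for O5-C4 (0.15).

Where, then, does the transition state lie? The transition state lies at 37% of the stretch of the path in which the bonds change.

How high is it? The climb to it comes out as a barrier of 15.5 kcal/mol in electronic energy above the complex of the two partners at B3LYP-D3(BJ)/def2-SVP in the gas phase. A second level, on the same geometry, gives a barrier of 19.2 kcal/mol in electronic energy above the complex of the two partners at ωB97M-V/def2-TZVP//B3LYP-D3(BJ)/def2-SVP in the gas phase.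

And how far have the bond changes come at that saddle point? Judged by how far the bond changes have come at the transition state, 32% on average (under 40% early, over 60% late), the transition state is early; the per cent of the stretch says where it lies on the way, which is another measure. Along the path the bonds change in one stage.

What do C6-C9 and O5-C4 show on the way down? The point at 97% of the stretch of the path in which the bonds change has an electronic energy at B3LYP-D3(BJ)/def2-SVP in the gas phase of 31.6 kcal/mol below the complex of the two partners, with 1.54 Å for C6-C9 (bond order 0.99), 1.51 Å for O5-C4 (0.92). Still, at 97% of that stretch the path is not yet at its end: the energy there lies 8.9 kcal/mol above the minimum at the product end of the path. The step as a whole has a reaction energy of -40.5 kcal/mol in electronic energy between the minima at the two ends of the path at B3LYP-D3(BJ)/def2-SVP in the gas phase.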